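`C[C:3](C)=[S+:4][O-:5].FC(F)C[C:8]#[CH:7]`

Two bonds have to be made, C3-C7 and O5-C8, in `C[C:3](C)=[S+:4][O-:5].FC(F)C[C:8]#[CH:7]>>C[C:3]1(C)[S:4][O:5][C:8](CC(F)F)=[CH:7]1`. As drawn, from left to right, this step is a 1,3-dipolar cycloaddition of a sulfine (a thiocarbonyl oxide) to an alkyne.

I like to read the drawing before any number. In the sulfine `C[C:3](C)=[S+:4][O-:5]`, C3 carries two methyl groups and is double-bonded to S4, which bears the formal plus charge. S4 is joined to O5, which bears the formal minus charge. In the alkyne `[CH:7]#[C:8]CC(F)F`, the terminal carbon C7 has one hydrogen and is triple-bonded to C8. C8 carries a methylene group, and that group ends in a carbon with two fluorines. So C3 ends up bonded to the terminal carbon C7, and O5 ends up bonded to the substituted carbon C8.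

On the right side of the scheme, C3-S4 drops to a single bond, and the triple bond C7-C8 is drawn as a double bond. S4-O5 is drawn single on both sides. C3 now has four single bonds, two of them to its methyl groups. The drawn product `C[C:3]1(C)[CH:7]=[C:8](CC(F)F)[O:5][S:4]1` is a five-membered ring. Going round it, the atoms run C3, S4, O5, C8, C7 and back to C3. C7 keeps its hydrogen, and C8 keeps its chain.

Two things matter to me on this path: where the transition state stands, and how the two new bonds share out the work. A note on the numbers: energies are given in electronic energy at B3LYP-D3(BJ)/def2-SVP in the gas phase and a barrier is counted from the complex of the two partners, unless something else is named. Likewise, charges are IAO charges and bond orders are Wiberg bond orders in the IAO basis.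

I start with the atom pairs C3 and C7, O5 and C8. The point at 26% of the stretch of the path in which the bonds change has an electronic energy at B3LYP-D3(BJ)/def2-SVP in the gas phase of 19.6 kcal/mol above the complex of the two partners, with 2.24 Å for C3-C7 (bond order 0.25), 2.36 Å for O5-C8 (0.17).

Where does the transition state lie? 35% of the stretch of the path in which the bonds change lies before the transition state. Early or late is judged here by the bond orders: on average the two forming bonds have come 31% of their way at the transition state (early under 40%, late over 60%), which makes it early; the place on the way, in per cent of the stretch, is a second measure.

How high is the climb to it? The calculation puts it at a barrier of 20.8 kcal/mol at B3LYP-D3(BJ)/def2-SVP in the gas phase, in electronic energy, above the complex of the two partners. The second figure for the same climb is a barrier of 27.5 kcal/mol at ωB97M-V/def2-TZVP//B3LYP-D3(BJ)/def2-SVP in the gas phase, in electronic energy, above the complex of the two partners.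

Do the two new bonds change together or one after the other? Along the path O5-C8 lags behind C3-C7. In numbers, C3-C7 has made half of its change by 42% of the stretch of the path in which the bonds change, and O5-C8 has made half of its change by 58% of that stretch. The path runs in one stage.

Now the same atoms once more, C3 with C7 and O5 with C8, on the far side of the transition state. The point at 74% of the stretch of the path in which the bonds change has an electronic energy at B3LYP-D3(BJ)/def2-SVP in the gas phase of 7.7 kcal/mol below the complex of the two partners, with 1.67 Å for C3-C7 (bond order 0.90), 1.83 Å for O5-C8 (0.73).

The point at 74% of that stretch is not the path's end: its energy stands 43.7 kcal/mol above the minimum at the product end of the path. The step as drawn comes with a -51.4 kcal/mol reaction energy at B3LYP-D3(BJ)/def2-SVP in the gas phase, in electronic energy, between the minima at the two ends of the path. The def2-SVP basis is too small for the bonds of oxidised sulfur. B3LYP-D3(BJ)/def2-SVP puts this step's reaction energy too low: on the same geometries ωB97M-V/def2-TZVP gives -43.9 kcal/mol.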